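Start with what stays put: every bond, the ethyl ester, both rings and the side chain with its hydroxyl groups are the same on either side of this step. Here is the molecule: `c1c[c:4]([Br:1])[c:3]([cH:8]c1)-[n:9]1[c:5]([C@H]([OH:2])[C@H]([C@@H](O)C)O)c(C(=O)OCC)n[n:7]1`. The ester sits on the triazole carbon next to C5, and O2 is the hydroxyl oxygen on the chain carbon joined to C5. The moving part is N9-C3, the bond from the triazole to the benzene ring, and you follow the rotation about it. A neural network potential named OrbMol v2 supplied both energies and geometries. What sort of motion is this? The motion is the passage of two linked aromatic rings through one plane. What flanks the moving bond? Around N9-C3, N7 is bare, C5 bears a branched alkyl carbon, C8 bears a hydrogen and C4 bears a bromine. Which edges meet on the way? Going through the plane brings C5 past C8 and N7 past C4.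

The forecaster studied the drawing alone and saw substituents beside the moving bond on both rings. The bromine and the branched carbinol carbon, the forecaster reasoned, should hold the rings far from coplanar at the start, though a little conjugation and contacts between the hydroxyl groups and the aryl face or bromine might stop the twist short of a right angle. This passage looked like the easier planar route, as the bromine meets N7 rather than the side chain. Even so, the forecaster weighed a repulsion of size and charge between the bromine and the lone pair on N7, softened by the wide exterior angles of the triazole. H8 also had to press against the carbinol carbon, although the side chain could turn its hydrogen toward the ring plane and the rings could bend a little. The flat form gained only minor conjugation and might lose helpful hydroxyl contacts, and after adding these costs the forecaster settled on a barrier of middling height.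

Now turn to the calculation. The potential aims to copy ωB97M-V/def2-TZVPD. Read the geometry along the path, from the first minimum through the transition state to the second minimum. How far do the ring planes turn? The angle between the two ring planes reads 2° in the transition state, against about 85° in the first minimum and about 75° in the second minimum. On the twist at the start the forecaster offered 75°, which is about 10° too narrow. The dihedral angle C5-N9-C3-C4 measures 177° at the saddle. Does the moving bond itself respond? In the first minimum N9-C3 is 1.43 Å, at the saddle point 1.44 Å, in the second minimum 1.43 Å. And the angle at C3 on the side of C8? The angle N9-C3-C8 reads 118° at the saddle, against 119° in the first minimum and 120° in the second minimum. Then look at the atoms that meet. Where C5 passes C8, O2···H8 closes to 1.95 Å at the saddle point. On the edge where N7 faces C4, the closest contact at the transition state is N7···Br1 at 2.90 Å.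

What does the passage cost? Barriers count from the starting form, in gas-phase electronic energy. The path crosses a saddle point 15.8 kcal/mol above the start. The path was followed from a single starting conformer. For the barrier the forecast stood at 13.0 kcal/mol, 2.8 kcal/mol too low. And where does the path finish? The end lies at 0.3 kcal/mol against the start, which counts as level. Only this passage was computed, not the one that brings C5 past C4.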